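`C[S:2]Cc1ccco1.C#C[CH2:9][Br:7]`

We start with what sits on the reacting atoms. S2 carries a methyl group and a methylene that leads to a furan ring, and C9 is a methylene that bears Br7 and an ethynyl group. On the board we write the step as `C[S:2]Cc1ccco1.C#C[CH2:9][Br:7]>>C#C[CH2:9][S@+:2](C)Cc1ccco1.[Br-:7]`. The step drawn here, read from left to right, is a bimolecular alkylation of a sulfide by an alkyl halide to a sulfonium salt. Reading across the arrow, S2-C9 forms and C9-Br7 breaks. S2 ends up with three carbon neighbours and a formal positive charge, and Br7 leaves as the anion.

What should we look for, with no numbers in hand yet? The forecaster pictured the lone pair of S2 attacking C9 from the side opposite Br7. The forecaster reasoned that the two bond changes would be coupled in a single passage through one transition state, with no intermediate on the way. The forecaster judged that this transition state would be central. The forecaster assumed that C9-Br7 would begin to lengthen slightly before S2 was fully engaged, so that bond would change earlier. The forecaster thought that the alkynyl group on C9 should overlap with the bonds in change and lower the barrier relative to a saturated alkyl halide, and that bromide should leave easily.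

With those expectations on the board, we walk the path from the reactant end. Unless something else is named, an energy here is an electronic energy at B3LYP-D3(BJ)/ma-def2-SVP (with p functions on hydrogen) in a conductor-like polarizable continuum model of acetonitrile, and a barrier is counted from the complex of the two partners; the geometries were optimised in that medium too. The bond orders are of Wiberg's kind, in the IAO basis. We keep our eyes on S2-C9 and C9-Br7. 3% into the stretch of the path in which the bonds change, the electronic energy at B3LYP-D3(BJ)/ma-def2-SVP (with p functions on hydrogen) in a conductor-like polarizable continuum model of acetonitrile stands at 3.2 kcal/mol above the complex of the two partners; S2-C9 is 3.05 Å long (bond order 0.04), C9-Br7 is 2.12 Å long (0.85).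

Where on this stretch does the transition state lie? The transition state lies at 49% of the stretch of the path in which the bonds change. On its position, the blind forecast that the transition state would be central holds: judged by how far the bond changes have come at the transition state, 48% on average (under 40% early, over 60% late), the transition state is central; the per cent of the stretch says where it lies on the way, which is another measure.

How high is the barrier? The calculation gives a barrier in electronic energy above the complex of the two partners at ωB97M-V/def2-TZVP//B3LYP-D3(BJ)/ma-def2-SVP (with p functions on hydrogen) in a conductor-like polarizable continuum model of acetonitrile that comes to 20.8 kcal/mol. Beside it stands a barrier in electronic energy above the complex of the two partners at B3LYP-D3(BJ)/ma-def2-SVP (with p functions on hydrogen) in a conductor-like polarizable continuum model of acetonitrile that comes to 11.9 kcal/mol. The blind forecast of 17.0 kcal/mol for the barrier in electronic energy above the complex of the two partners at B3LYP-D3(BJ)/ma-def2-SVP (with p functions on hydrogen) in a conductor-like polarizable continuum model of acetonitrile was 5.1 kcal/mol too high.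

The blind forecast that the path would run in one stage holds: along the path the bonds change in one stage. For the two bonds at C9, S2-C9 reaches half of its change at 60% of the stretch of the path in which the bonds change, and C9-Br7 reaches half of its change at 41% of that stretch. Concerning the sequence, the blind forecast that C9-Br7 would change before S2-C9 along the path has the numbers leaning in its favour: they put C9-Br7 ahead, though not by enough on every measure for a firm call.

Then we look again at S2-C9 and C9-Br7. 76% into the stretch of the path in which the bonds change, the electronic energy at B3LYP-D3(BJ)/ma-def2-SVP (with p functions on hydrogen) in a conductor-like polarizable continuum model of acetonitrile stands at 7.5 kcal/mol above the complex of the two partners; S2-C9 is 2.25 Å long (bond order 0.65), C9-Br7 is 2.89 Å long (0.13). Note that the point at 76% of that stretch is not the path's end: its energy stands 15.9 kcal/mol above the minimum at the product end of the path. The calculation finds a reaction energy in electronic energy between the minima at the two ends of the path at B3LYP-D3(BJ)/ma-def2-SVP (with p functions on hydrogen) in a conductor-like polarizable continuum model of acetonitrile that comes to -8.4 kcal/mol.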